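`COc1ccc(-[c:8]2[n:4][s:1][c:2](=O)[o:9]2)o1`

Which bonds change when the ring in this molecule gives up carbon dioxide?

Begin at the drawing, where C8 carries a furan ring that has a methoxy group of its own: `COc1ccc(-[c:8]2[n:4][s:1][c:2](=O)[o:9]2)o1>>COc1ccc([C:8]#[N+:4][S-:1])o1.O=[C:2]=[O:9]`. As drawn, from left to right, this step is a loss of carbon dioxide from a 1,3,4-oxathiazol-2-one to a nitrile sulfide.

Let us go through it slowly. On the left stands one molecule, the reactant `COc1ccc(-[c:8]2[n:4][s:1][c:2](=O)[o:9]2)o1`, and its five-membered ring runs through C8, N4, S1, C2 and O9. C2 is a carbonyl carbon, with its oxygen outside the ring, and it is bonded to S1 on one side and to O9 on the other. On the right stand two molecules, the nitrile sulfide `COc1ccc([C:8]#[N+:4][S-:1])o1` and carbon dioxide `O=[C:2]=[O:9]`. Two bonds break: C8-O9 and S1-C2. Both are ring bonds, and the ring opens at those two places, with C8, N4 and S1 in one product and C2 and O9 in the other. No bond appears between atoms that were unbonded on the left. C2-O9 rises to a double bond, which gives carbon dioxide its second double bond beside the carbonyl group of C2. C8-N4 is drawn as a triple bond on the product side. The reactant is drawn with no formal charges, whereas the nitrile sulfide has a formal positive charge on N4 and a formal negative charge on S1, which is now its terminal atom.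

Energies, geometries and harmonic frequencies alike come from B3LYP-D3(BJ)/def2-SVP, gas phase; the class is one in which one molecule becomes two; both reaction energies are differences between the separate, relaxed molecules of the two sides, product side less reactant side; 298.15 K, every species an ideal gas at 1 atm. The electronic reaction energy of this step, 13.4 kcal/mol, becomes -0.1 kcal/mol in free energy: the correction amounts to -13.5 kcal/mol. One molecule ends as two, so vibration has turned into free motion: the entropy term alone comes to -12.2 kcal/mol; zero-point energy and thermal enthalpy make up the other -1.3 kcal/mol of the correction. Over 8,144 computed steps of every class in which one molecule becomes two (up to 24 non-hydrogen atoms), the middle one of the corrections is -15.1 kcal/mol; four in five stay between -17.1 kcal/mol and -13.3 kcal/mol; for a step whose class is not counted, that gives: electronic reaction energy less 15.1 kcal/mol, margin 2.0 kcal/mol. That margin comes from the steps counted, most of which lose a small molecule, and does not hold for every class: many steps that split a molecule take off about 18 kcal/mol. Counting this class alone, 261 steps give a median correction of -14.0 kcal/mol, four in five between -14.4 kcal/mol and -13.8 kcal/mol; the step told here stands over that range. Knowing the class sharpens the estimate: take 14.0 kcal/mol off the electronic reaction energy of a further step to reach the one in free energy, margin 0.4 kcal/mol (how far that range reaches from its median); it is the correction's spread that the margin measures: how accurate the reaction energy is at this level is another matter. Worked on this step, the rule by the count of molecules gives -1.7 kcal/mol; computed: -0.1 kcal/mol; 1.6 kcal/mol apart, inside the count's margin of 2.0 kcal/mol. By the class's rule the estimate is 13.4 kcal/mol less 14.0 kcal/mol, or -0.6 kcal/mol: a gap of 0.5 kcal/mol to the computed -0.1 kcal/mol, outside that rule's margin of 0.4 kcal/mol; on this step the class's rule is the closer of the two. On the same geometries ωB97M-V/def2-TZVP gives this step an electronic reaction energy of +21.2 kcal/mol. In free energy that makes +7.7 kcal/mol, so the sign there depends on the level.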